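`c1c(N[C@@H](CCCN)C)c2c(c([O:6][C@H:7]3[CH2:1][CH2:5][C@@H:3]([CH2:4][CH2:8]3)[F:2])c1OC)ccc(n2)C`

We begin at the six-membered carbon ring C7-C8-C4-C3-C5-C1, the part of this molecule that moves. It hangs by O6 from a quinoline that also carries a methoxy group, a methyl group and an aminoalkyl chain ending in a primary amine.

`c1c(N[C@@H](CCCN)C)c2c(c([O:6][C@H:7]3[CH2:1][CH2:5][C@@H:3]([CH2:4][CH2:8]3)[F:2])c1OC)ccc(n2)C`

Let us mark the ring on the board and leave the rest of the drawing alone for now. The motion is a cyclohexane ring passing out of its chair. The chair is the one in which O6 on C7 is axial and F2 on C3 is axial, with C7 and C3 facing each other across the ring. The two minima are a chair and a twist-boat. The energies and structures were computed with OrbMol v2 (a neural network potential).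

Before any energy was in hand, the forecaster saw the groups on C7 and C3 pointing to opposite faces and reasoned that leaving the chair carried the usual torsional price, paid at a crest where several bonds came to the edge of eclipsing. The bare ring served as the reference, and the substituents seemed likely to shift its values only a little. The aryloxy group appeared to press on the axial hydrogens of its own face, while the small fluorine added little, and twisting would splay both groups and relieve that crowding. Against this, the forecaster judged that the opposed carbon-fluorine and carbon-oxygen dipoles steadied the starting form, and that the twist-boat would give up part of that help. The aromatic ether could rotate out of contact, and the aminoalkyl chain lay too far away to matter. The forecast was therefore a barrier just under the value for the parent ring, with the twist-boat a moderate climb above the start.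

Now we put the calculation beside that reasoning. The potential was fitted to ωB97M-V/def2-TZVPD. How far does the ring pucker along the path? In the chair the total pucker of the ring is 0.55 Å, at the transition state 0.57 Å, in the twist-boat 0.78 Å. We turn next to the energies along that same path. Values are gas-phase electronic energy, counted from the starting form. On this scale we read off a barrier of 9.8 kcal/mol. The path was followed from one initial conformer. The step ends 4.8 kcal/mol above its start, and the twist-boat then faces a barrier of 5.0 kcal/mol for the way back.

We now hold the forecast up against these values. For the barrier the forecast was 10.0 kcal/mol, 0.2 kcal/mol too high. The forecast of 4.8 kcal/mol for end minus start met the computed value. Two items stay open on the board. Whether this chair is the lower of the two was not computed. The opposite chair lies beyond this step and was not calculated.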